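`C[C:8]1(C)[CH:4]=[CH:1][C:5]([N+](=O)[O-])=[CH:9][S:7]1`

S7-C8 is the one bond that has to be broken in `C[C:8]1(C)[CH:4]=[CH:1][C:5]([N+](=O)[O-])=[CH:9][S:7]1>>C[C:8](C)=[CH:4]/[CH:1]=[C:5](/[N+](=O)[O-])[CH:9]=[S:7]`, and each bond to be made is a second bond between atoms already joined. The step drawn here, read from left to right, is a six-electron ring opening of a 2H-thiopyran, in which the bond from sulfur to the saturated ring carbon breaks, to an open-chain thiocarbonyl compound with a cis middle double bond. The reactant is a six-membered ring with one sulfur atom in it. Its ring atoms run S7, C9, C5, C1, C4, C8 and back to S7. C8 carries two methyl groups besides its bonds to S7 and C4. The ring holds two carbon-carbon double bonds, C4-C1 and C5-C9. C5 bears the nitro group, while C1, C4 and C9 each bear one hydrogen. S7 has C8 and C9 as its only neighbours on the left. The product is an open chain in the same atom sequence, with S7 at one end and C8, with its two methyl groups, at the other. S7-C9 rises to a double bond, which makes S7 a terminal atom. C8-C4 rises to a double bond at the opposite end of the chain. C1-C5 rises to a double bond in the middle, where C5 still bears the nitro group. C4-C1 drops to a single bond, and C5-C9 drops to a single bond. Each reaction energy is taken between the reactant and the product, each at its lowest located minimum; the energies are electronic, in the gas phase; both levels are run on one set of geometries, from B3LYP-D3(BJ)/def2-SVP. The reaction energy of this step is 19.6 kcal/mol at M06-2X/def2-TZVP, 20.7 kcal/mol at ωB97M-V/def2-TZVP; the shift is +1.1 kcal/mol. Within the class, over 290 counted steps, the shift has its median at +1.4 kcal/mol; +0.8 kcal/mol to +1.7 kcal/mol holds eight of ten; this step, one of those counted, lies inside that span. On a further step of the class, the class's rule gives that step's reaction energy at ωB97M-V/def2-TZVP as the one at M06-2X/def2-TZVP plus 1.4 kcal/mol; 0.6 kcal/mol is the margin (how far that span reaches from its median); that margin is on the change of level alone. Applied to this step, the rule turns 19.6 kcal/mol into 21.0 kcal/mol (plus 1.4 kcal/mol), against 20.7 kcal/mol at ωB97M-V/def2-TZVP, 0.3 kcal/mol away, inside the margin.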